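Question: two molecules of `NC=O` combine to `NCOC(N)=O`; what does a forecast from the structures alone say about the barrier and the transition state, and what does the calculation give?

The forecaster pictured the step as a hydride shift from one partner to the other, closed by attack of a carbonyl oxygen on a carbonyl carbon. The labelled reaction is `N[CH:6]=O.N[CH:7]=[O:8]>>N[C:6](=O)[O:8][CH2:7]N`. Read off the drawn structures, four bonds change. C6-H6 breaks. H6-C7 forms. C6-O8 forms. C7-O8 drops to a single bond. The four reacting atoms C6, H6, C7 and O8 make up a ring of four atoms at the transition state, and the product side is one molecule.

On the barrier, the forecaster reasoned that an uncatalysed four-centre transfer of this kind should be costly in the gas phase. It reasoned that the carbon giving up the hydrogen would have to part with a strong bond, and that its amide conjugation would suffer as the carbon turns tetrahedral. The forecaster thought the receiving carbon a poor electrophile, since its amino group would push electron density into the carbonyl. The forecaster argued that nothing in the system carries a charge that could help, and that the small ring should add to the cost.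

On the geometry, the forecaster expected the breaking bond to hydrogen to be stretched beyond its normal length at the saddle point. The new bond from oxygen to carbon was expected to be long, since the forecaster judged attack of oxygen on an amide carbonyl to be reluctant. On the position, the forecaster assumed a roughly thermoneutral reaction, and it reasoned that the transition state should therefore be central.

Now the calculation, beginning with the geometry. The saddle point shows H6-C7 at 1.46 Å and C6-O8 at 1.71 Å and C6-H6 at 1.33 Å at the transition state. For what follows, bond orders are Wiberg bond orders in the IAO basis and charges are IAO charges, at B3LYP-D3(BJ)/def2-SVP on the data set's geometries. In the four-membered ring the calculation gives a C6-H6 bond order of 0.45 at the transition state and a C7-O8 bond order of 1.10. For the two new bonds, the bond order of C6-O8 at the transition state, 0.50, is larger than that of H6-C7, 0.36. On how much of its change each of these has made: H6-C7 has made 39% of its change in bond order at the transition state, and C6-O8 has made 48% of its change in bond order. For the bond that breaks, C6-H6 has made 49% of its change in bond order. Over the whole set, on average the three forming and breaking bonds stand at 46% of their change in bond order. The charges on the transferred hydrogen and on the carbon beside it come out as 0.03 e on H6 and 0.49 e on C6. The other partner carries -0.54 e on O8 and 0.28 e on C7.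

The question of height comes next, and it needs a convention: energies are given in electronic energy at B3LYP-D3/TZVP in the gas phase, unless something else is named, and a barrier is counted from the separate reactants, each as the data set optimised it on its own. The RGD1 data set gives the energies, at B3LYP-D3/TZVP; ours, on the set's geometries, are the bond orders and charges, at B3LYP-D3(BJ)/def2-SVP; the set assigned the saddle point to this reaction with a trained classifier, and it reports no path followed from it at a DFT level. For the forward direction the calculation gives a barrier of 68.8 kcal/mol in electronic energy at B3LYP-D3/TZVP in the gas phase (above the separate reactants, each as the data set optimised it on its own). The balance of the two sides comes out as a reaction energy of -7.3 kcal/mol in electronic energy at B3LYP-D3/TZVP in the gas phase (between the molecules of the two sides, each as the data set optimised it on its own). For the way back the calculation gives a reverse barrier of 76.2 kcal/mol in electronic energy at B3LYP-D3/TZVP in the gas phase (above the product as the data set optimised it on its own).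

The verdicts follow, item by item. On the breaking bond: the blind forecast of 1.35 Å for C6-H6 at the transition state is 0.02 Å longer than the calculated value and counts as a hit. On the new bond from oxygen to carbon: the forecast of 1.85 Å for C6-O8 is 0.14 Å longer than the calculated value and counts as a hit. On the position of the saddle point: the blind forecast that the transition state would be central holds: this is a central transition state. On the height: the blind forecast of 45.0 kcal/mol for the barrier in electronic energy at B3LYP-D3/TZVP in the gas phase (above the separate reactants, each as the data set optimised it on its own) lies 23.8 kcal/mol under the calculated value.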